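`C[N:6]([CH2:4][CH:5]=[CH2:2])[C:3](c1ccc(O)cc1)=[CH2:8]`

Look first at what sits on the reacting atoms. N6 carries a methyl group and an allyl chain, C4 bonded to N6, then C5 double-bonded to the end carbon C2. N6 is also bonded to C3, and C3 carries a para-hydroxyphenyl ring and a double bond to the methylene end C8. Here is the step as drawn: `C[N:6]([CH2:4][CH:5]=[CH2:2])[C:3](c1ccc(O)cc1)=[CH2:8]>>C/[N:6]=[C:3](/c1ccc(O)cc1)[CH2:8][CH2:2][CH:5]=[CH2:4]`.

What changes, reading from one side to the other? C8-C2 forms and N6-C4 breaks. C3-N6 rises to a double bond, C4-C5 rises to a double bond, C8-C3 drops to a single bond and C5-C2 drops to a single bond. In the calculation the six reacting atoms form a ring in a chair.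

As drawn, from left to right, this step is a Claisen-type [3,3]-sigmatropic rearrangement of an allyl vinyl or allyl aryl ether, sulfide or amine.

What would you forecast from the drawing alone? The forecaster reasoned that the methyl group on N6 would make the nitrogen lone pair more donating and weaken N6-C4. The forecaster reasoned that the electron-rich aryl ring would stabilise the polarization developing at C3. The forecaster concluded that the barrier should sit below that of the all-carbon case. The forecaster expected a clearly exothermic reaction because the carbon-nitrogen double bond should be considerably stronger than the arrangement it replaces.

So how high is the climb? Here the level is ωB97M-V/def2-TZVP//B3LYP-D3(BJ)/def2-SVP in the gas phase, energies are told in electronic energy and a barrier is measured from the reactant at its lowest located minimum, save where something else is named. The calculation arrives at a barrier of 37.2 kcal/mol at ωB97M-V/def2-TZVP//B3LYP-D3(BJ)/def2-SVP in the gas phase, in electronic energy, above the reactant at its lowest located minimum. The blind forecast of 27.0 kcal/mol for the barrier in electronic energy above the reactant at its lowest located minimum at ωB97M-V/def2-TZVP//B3LYP-D3(BJ)/def2-SVP in the gas phase turned out 10.2 kcal/mol too low.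

Now change the kind of energy. With zero-point energy included, you have a barrier of 36.3 kcal/mol at ωB97M-V/def2-TZVP//B3LYP-D3(BJ)/def2-SVP in the gas phase, in electronic energy with zero-point energy, above the reactant at its lowest located minimum.

The enthalpy of activation is the enthalpy difference between the saddle point and the reactant, the energy side of the climb before any entropy term enters. For it you get a barrier of 35.7 kcal/mol at ωB97M-V/def2-TZVP//B3LYP-D3(BJ)/def2-SVP in the gas phase, in enthalpy, above the reactant at its lowest located minimum.

Go on to free energy, and there stands a barrier of 37.7 kcal/mol at ωB97M-V/def2-TZVP//B3LYP-D3(BJ)/def2-SVP in the gas phase, in free energy (harmonic, 1 atm), above the reactant at its lowest located minimum. Treat the low modes after Grimme, and you find a barrier of 37.1 kcal/mol at ωB97M-V/def2-TZVP//B3LYP-D3(BJ)/def2-SVP in the gas phase, in free energy (low modes after Grimme, 1 atm), above the reactant at its lowest located minimum. Change the standard state of the harmonic treatment, and you have a barrier of 37.7 kcal/mol at ωB97M-V/def2-TZVP//B3LYP-D3(BJ)/def2-SVP in the gas phase, in free energy (harmonic, 1 M), above the reactant at its lowest located minimum. The same change for the Grimme treatment brings a barrier of 37.1 kcal/mol at ωB97M-V/def2-TZVP//B3LYP-D3(BJ)/def2-SVP in the gas phase, in free energy (low modes after Grimme, 1 M), above the reactant at its lowest located minimum.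

From where do you count? The minimum at the reactant end of the path is a starting point of its own, and from it you count a barrier of 36.7 kcal/mol at ωB97M-V/def2-TZVP//B3LYP-D3(BJ)/def2-SVP in the gas phase, in electronic energy, above the minimum at the reactant end of the path.

And where does the step lead? The calculation reports a reaction energy of -6.7 kcal/mol at ωB97M-V/def2-TZVP//B3LYP-D3(BJ)/def2-SVP in the gas phase, in electronic energy, between the reactant and the product, each at its lowest located minimum. The blind forecast of -16.0 kcal/mol for the reaction energy in electronic energy between the reactant and the product, each at its lowest located minimum at ωB97M-V/def2-TZVP//B3LYP-D3(BJ)/def2-SVP in the gas phase turned out 9.3 kcal/mol too low. The path shows a reaction energy of -7.2 kcal/mol at ωB97M-V/def2-TZVP//B3LYP-D3(BJ)/def2-SVP in the gas phase, in electronic energy, between the minima at the two ends of the path. The geometry level has a reaction energy of -7.2 kcal/mol at B3LYP-D3(BJ)/def2-SVP in the gas phase, in electronic energy, between the minima at the two ends of the path.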